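`Br[C:1]([CH:7]=[CH2:2])=[CH2:3].FC(F)[CH:9]=[O:5]`

What happens to this ring closure when the group on C9 is a difluoromethyl group in one reaction and an acetoxymethyl group in the other?

The reaction as drawn for the difluoromethyl member is `Br[C:1]([CH:7]=[CH2:2])=[CH2:3].FC(F)[CH:9]=[O:5]>>FC(F)[C@H:9]1[CH2:3][C:1](Br)=[CH:7][CH2:2][O:5]1`. The diene `[CH2:2]=[CH:7][C:1](=[CH2:3])Br` carries bromine on C1, and its two ends, C3 and C2, meet the aldehyde carbon C9 and the aldehyde oxygen O5. The acetoxymethyl member takes the same diene, with `CC(=O)OC[CH:9]=[O:5]` as its partner. Two bonds form, C3-C9 and C2-O5, and a six-membered ring closes. C9-O5 drops to a single bond, C1-C7 rises to a double bond, and C3-C1 and C7-C2 drop to single bonds.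

The varied group sits directly on C9, an atom that gains a bond. Everything else in the two reactions is identical. How high is the barrier for each member? How far does C3-C9, at the atom that carries the group, come by the transition state? What of C2-O5, on the other side of the forming ring? And where does each reaction end?

The setting, unless another is named: electronic energy, ωB97M-V/def2-TZVP//B3LYP-D3(BJ)/def2-SVP, the gas phase, with a barrier measured from the separated molecules. For these two aldehydes the calculation finds that going from the acetoxymethyl member to the difluoromethyl member lowers the barrier in electronic energy above the separated molecules at ωB97M-V/def2-TZVP//B3LYP-D3(BJ)/def2-SVP in the gas phase by 5.6 kcal/mol, from 24.6 kcal/mol to 19.0 kcal/mol.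

Now the transition states, each on its own terms. At the transition state of the difluoromethyl member the reacting atoms form a ring of six atoms, and the arrangement is exo. The transition state of the acetoxymethyl member has a ring of six reacting atoms and is exo. By bond order is meant the Wiberg bond order in the IAO basis, by charge the IAO charge, at B3LYP-D3(BJ)/def2-SVP.

The group stands on C9. The bond to ask about next is C3-C9, then C2-O5. How far has each come in the two members, and what charge sits on C3, C2 and O5? The two members are about the same in the share of its change in bond order that C3-C9 has made, the share of its change in bond order that C2-O5 has made, the charge on C3, the charge on C2 and the charge on O5, all at the transition state.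

One reacting atom remains, the one that carries the group. The charge on C9 at the transition state of the difluoromethyl member, 0.13 e, is more negative than that at the transition state of the acetoxymethyl member, 0.16 e.

Each step ends in a ring with bromine on C1 and the varied group on C9, drawn for the difluoromethyl member as `FC(F)[C@H]1CC(Br)=CCO1`. Between the two sides of the reaction, the reaction energy in electronic energy between the separate, relaxed molecules of the two sides at ωB97M-V/def2-TZVP//B3LYP-D3(BJ)/def2-SVP in the gas phase for the acetoxymethyl member, -29.3 kcal/mol, is higher than that for the difluoromethyl member, -34.7 kcal/mol.

Beside the first pair of barriers stands a second: the barrier in electronic energy above the separated molecules at B3LYP-D3(BJ)/def2-SVP in the gas phase for the difluoromethyl member, 12.2 kcal/mol, is lower than that for the acetoxymethyl member, 18.5 kcal/mol.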